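Question: what does "the barrier" of the step `c1(Cn2nc(c3ccc[n:3]c32)-c2nc(N)c(C#N)cn2)ccccc1F.C=C[CH2:1][Br:2]>>n1(c2[n+:3](cccc2c(-c2ncc(C#N)c(n2)N)n1)[CH2:1]C=C)Cc1ccccc1F.[Br-:2]` amount to, given that one saddle point can be quoted as several numbers?

The bond N3-C1 forms and the bond C1-Br2 breaks. N3 sits in a six-membered ring of the substrate and carries no substituent; C1 is the methylene carbon of the allyl bromide, bonded to Br2 in the reactant. In the product N3 bears a formal positive charge and Br2 stands alone as bromide, so two neutral reactants give a cation and an anion. The drawing shows an SN2 attack on an alkyl halide by the ring nitrogen of a pyridine-type ring.

Three questions are open: how high is the saddle point, in which kind of energy is that height stated, and from which zero is it counted?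

One convention governs the figures: barriers start from the isolated molecules, as gas-phase electronic energy, save where noted. The neural network potential OrbMol v2 gave both geometries and energies. In this setting the calculation finds a 29.2 kcal/mol barrier, in electronic energy, above the separated molecules. The barrier belongs to one initial conformer.

What does the move from bare electronic energy to free energy do? The free energy here treats low modes after Grimme: the entropy of each vibration lies between that of a harmonic oscillator and that of a free rotor, and the softer the vibration, the closer to the rotor, while zero-point energy and enthalpy stay harmonic. On the scale of free energy (Grimme's treatment of low modes, at 298 K and 1 atm), the barrier from the separated molecules is 15.0 kcal/mol higher than in electronic energy. The resulting figure is a 44.2 kcal/mol barrier, in free energy, above the isolated molecules.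

The same saddle point can also be measured against a second zero. How far apart do the two zeros lie? The electronic barrier is 9.1 kcal/mol higher from the partners' complex than from the isolated molecules. Here the electronic figure is a 38.3 kcal/mol barrier, in electronic energy, above the two partners' complex. The free-energy figure beside it is a 38.9 kcal/mol barrier, in free energy, above the two partners' complex. The potential mimics ωB97M-V in def2-TZVPD.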